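What exactly changes between the two sides of this step, and at which atoms?

Let us start with the groups on the reacting atoms, as drawn, and take the structures slowly: `[CH:9]#[CH:8].c1ccc2c(c1)O[BH:4]O2>>c1ccc2c(c1)O[B:4]([CH:9]=[CH2:8])O2`. As drawn, from left to right, this step is a hydroboration of an alkyne by a free monomeric borane, boron and hydrogen adding to one side over four centres.

The alkyne is ethyne: C9 and C8 are joined by a triple bond, and each carries one hydrogen, with no other group on either carbon. The borane is built around a five-membered ring of one boron, two oxygens and two carbons, and those two carbons are also part of a benzene ring. In that molecule the boron, B4, carries the two ring oxygens and one hydrogen, H4. On the right of the arrow stands a single molecule, the product, in which a vinyl group sits on the boron of that ring system.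

Now count the bonds. Two are new: C9-B4 and C8-H4. One is gone: B4-H4. C9-C8 is drawn as a triple bond on the left and as a double bond on the right. On the product side, C9 bears B4 and its original hydrogen, while C8 bears its original hydrogen and the former H4, a methylene end.

Only the level of the energy changes: the geometries are those of B3LYP-D3(BJ)/def2-SVP; each reaction energy is taken between the separate, relaxed molecules of the two sides; the energies are electronic, in the gas phase. At M06-2X/def2-TZVP this step's reaction energy is -49.4 kcal/mol; at ωB97M-V/def2-TZVP it is -51.1 kcal/mol, a shift of -1.7 kcal/mol. For this class (104 counted steps), shifts run from -2.3 kcal/mol to -1.4 kcal/mol in eight cases of ten, with a median of -1.9 kcal/mol; among those counted, this step lies inside that span. With a further step of this class in hand, take 1.9 kcal/mol off the value at M06-2X/def2-TZVP, and the result estimates its reaction energy at ωB97M-V/def2-TZVP, give or take 0.5 kcal/mol, as far as that span reaches from the median; that margin is on the change of level alone. For this step the rule yields -49.4 kcal/mol less 1.9 kcal/mol, that is -51.3 kcal/mol; the calculation at ωB97M-V/def2-TZVP has -51.1 kcal/mol; the difference, 0.2 kcal/mol, is inside the margin.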